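Let us start with what our forecaster could see: the structures, the list of bonds that change, the level and the medium. It could see no number from the calculation. We put the same thing on the board: `[Cl:1][C:4][Cl:7].COC(OC)[C:6]#[CH:9]>>COC(OC)[C:6]1=[CH:9][C@:4]1([Cl:1])[Cl:7]`. As drawn, from left to right, this step is an addition of a singlet carbene to an alkyne (a cyclopropene forms). Partner A is `[Cl:1][C:4][Cl:7]`, which bears Cl1, C4 and Cl7, and partner B is `[CH:9]#[C:6]C(OC)OC`, which bears C6 and C9.

We read the drawing together. C4 bears Cl1 and Cl7, C6 carries the carbon with the two methoxy groups, and C9 is the terminal carbon. Two bonds form, C4-C9 and C4-C6. The product holds a three-membered ring.

Now we follow the forecaster. The forecaster reasoned that the empty orbital on C4 would accept density from the triple bond. It reasoned that a triple bond would be less polarizable than a double bond and a poorer partner for such a carbene. The barrier should then stand above that of a simple alkene, counted from the complex of the two partners.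

Next we take the two new bonds. The forecaster expected the carbene to approach C9 first because nothing would encumber it there. It reasoned that bonding at C9 would leave positive character on C6 and that C6 would tolerate this well. C4-C9 should then be clearly the shorter distance at the saddle point, while C4-C6 should trail it. The forecaster also expected an early transition state because the step would be strongly exothermic and the partners would deform very little on the way up.

With those expectations on the board, we turn to the calculation. The path has a single stage, and the saddle point carries a single imaginary frequency of 254i cm-1. We need one convention for the energies: unless something else is named, an energy here is a free energy (low modes after Grimme, 1 M) at M06-2X/def2-TZVP on geometries from B3LYP-D3(BJ)/def2-SVP in the gas phase, and a barrier is counted from the complex of the two partners. Going through the functionals, the barrier in free energy (low modes after Grimme, 1 M) above the complex of the two partners in the gas phase, always with the saddle point and the minima on both sides as optimised at B3LYP-D3(BJ)/def2-SVP, comes to 3.6 kcal/mol at B3LYP-D3(BJ)/def2-SVP, 3.9 kcal/mol at B3LYP-D3(BJ)/def2-TZVP, 6.6 kcal/mol at ωB97M-V/def2-TZVP, 6.3 kcal/mol at ωB97X-D/def2-SVP and 5.9 kcal/mol at M06-2X/def2-TZVP. The blind forecast of 14.0 kcal/mol for the barrier in free energy (low modes after Grimme, 1 M) above the complex of the two partners at M06-2X/def2-TZVP//B3LYP-D3(BJ)/def2-SVP in the gas phase was 8.1 kcal/mol too high. For the whole step we then write down a reaction energy of -60.8 kcal/mol in free energy (low modes after Grimme, 1 M) between the minima at the two ends of the path at M06-2X/def2-TZVP//B3LYP-D3(BJ)/def2-SVP in the gas phase.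

What does it cost the partners to reach the saddle point? The electronic distortion energy of partner B at B3LYP-D3(BJ)/def2-SVP in the gas phase, 2.5 kcal/mol, is larger than that of partner A, 0.4 kcal/mol. Opposite that distortion we set an electronic interaction energy of -6.6 kcal/mol between the two distorted partners at the transition state at B3LYP-D3(BJ)/def2-SVP in the gas phase. We also fix our terms for electrons and bonds: by bond order is meant the Wiberg bond order in the IAO basis, by charge the IAO charge, at B3LYP-D3(BJ)/def2-SVP. Partner A has taken up 0.13 e of charge at the transition state, and partner B has given up 0.13 e of charge at the transition state.

We come to the geometry. The optimised saddle point has C4-C9 at 2.21 Å at the transition state, against C4-C9 at 1.46 Å at the product end of the path. The blind forecast of 2.20 Å for C4-C9 at the transition state was 0.01 Å too short, which counts as a hit. In the same structure we read C4-C6 at 2.65 Å, against C4-C6 at 1.46 Å at the product end of the path. The blind forecast of 2.55 Å for C4-C6 at the transition state was 0.10 Å too short, which counts as a hit. We look at the motion across the saddle point as well: of the stretching of the two forming bonds in the imaginary mode, C4-C9 makes up 81%, and of the stretching of the two forming bonds in the imaginary mode, C4-C6 makes up 19%.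

Then we ask what the saddle point looks like in terms of bonding. The two new bonds show C4-C9 with a bond order of 0.26 at the transition state and C4-C6 with a bond order of 0.21. Between the alkyne carbons we find C9-C6 with a bond order of 2.61. On the carbene carbon the chlorines show Cl1-C4 with a bond order of 1.20 and C4-Cl7 with a bond order of 1.21. How far have the new bonds come? C4-C9 has made 25% of its change in bond order, and C4-C6 has made 19% of its change in bond order. On average the two forming bonds stand at 22% of their change in bond order. The blind forecast that the transition state would be early holds: the transition state is early.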